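The question asks which bonds change in the step `C[C:3]1=[C:2](c2ccccc2Cl)[N:5](C)[C:7](=[O:1])[C:8]1=O>>C[C:3](/[C:2](c1ccccc1Cl)=[N:5]/C)=[C:8]=O.[C-:7]#[O+:1]` and how high its barrier is. Two bonds have to break, N5-C7 and C7-C8, and no new pair of atoms becomes bonded. These two are the bonds that tie C7 to the ring, so C7 departs with O1 as carbon monoxide, `[C-:7]#[O+:1]`. Four further bonds change their order. N5-C2 rises to a double bond. C8-C3 rises to a double bond. C3-C2 drops to a single bond. C7-O1 rises to a triple bond.

The reactant `C[C:3]1=[C:2](c2ccccc2Cl)[N:5](C)[C:7](=[O:1])[C:8]1=O` is a five-membered ring of C3, C2, N5, C7 and C8. C3 bears a methyl group and a double bond to C2; C2 bears the chlorophenyl group, whose chlorine stands ortho to the point of attachment; N5 bears a methyl group; C7 and C8 are neighbouring carbonyl carbons, C7 with O1 and C8 with an unlabelled oxygen.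

The organic product `C/[N:5]=[C:2](/[C:3](C)=[C:8]=O)c1ccccc1Cl` is an open chain. Its C3 still bears the methyl group and stands between C2 and C8. C8 keeps its oxygen, so C3, C8 and that oxygen make up a ketene unit. C2 keeps the chlorophenyl group and ends with a double bond to N5, an imine nitrogen that keeps its methyl group.

The count of bonds closes at each atom. N5 trades its bond to C7 for a second bond to C2. C2 trades its second bond to C3 for that bond to N5. C3 trades it for a second bond to C8, and C8 trades its bond to C7 for the same. C7 trades its two ring bonds for one further bond to O1, and this pair alone ends with formal charges: as drawn, C7 is negative and O1 positive. All five ring atoms thus take part in one step. The height of its barrier comes from the calculation.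

Each number in a solvent rests on single points at the gas-phase geometries, in electronic energy at B3LYP-D3(BJ)/def2-SVP, and is set against the gas phase; the barrier is counted from the minimum at the reactant end of the path; up to 0.5 kcal/mol counts as about the same.

The calculation finds a barrier of 49.5 kcal/mol in the gas phase.

With the conductor-like model, acetonitrile raises the barrier by 4.5 kcal/mol; toluene raises it by 2.4 kcal/mol.

With SMD, acetonitrile raises the barrier by 6.1 kcal/mol; toluene raises it by 4.3 kcal/mol.

For toluene SMD leaves the barrier 1.9 kcal/mol above the conductor-like model's, the larger of the two gaps between the models.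

Charges are IAO charges.

The labelled atoms are the ring atoms C3, C2, N5, C7 and C8 and the carbonyl oxygen O1 on C7; at them N5-C7 and C7-C8 break, N5-C2 and C8-C3 rise to double bonds, C7-O1 rises to a triple bond, and C3-C2 drops to a single bond.

Signs aside, the labelled atoms bear about as much charge at the transition state as at the reactant end of the path.

Of every 100 steps computed alike whose labelled atoms bear about as much charge, signs aside, at the transition state, acetonitrile in the conductor-like model lowers the barrier in 46, leaves it about the same in 36 and raises it in 18: this step is one of the 18 with the higher barrier; in SMD acetonitrile raises this step's barrier.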